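`COC(=O)[c:11]1[n:2][n:5][cH:10][n:4][n:9]1.C[C:1]#[C:3]Br`

C11-C1 and C10-C3 have to be made in `COC(=O)[c:11]1[n:2][n:5][cH:10][n:4][n:9]1.C[C:1]#[C:3]Br>>COC(=O)[C@:11]12[N:2]=[N:5][C@H:10]([N:4]=[N:9]1)[C:3](Br)=[C:1]2C`, and no bond has to be broken outright.

The step drawn here, read from left to right, is a Diels-Alder reaction of an azine with an alkyne.

What are the two partners? The azine is a tetrazine, a six-membered ring of four nitrogens and two carbons. Its carbons, C11 and C10, are separated on each side by two nitrogens. C11 bears the methyl ester group and C10 bears a hydrogen. The alkyne is bromopropyne, with a methyl group on C1 and a bromine on C3.

Which end of the alkyne meets which ring carbon? C1 meets C11, so the methyl-bearing carbon becomes the neighbour of the ester-bearing carbon. C3 meets C10, so the bromine-bearing carbon becomes the neighbour of the carbon with the hydrogen.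

What becomes of the remaining bonds? The triple bond C1-C3 drops to a double bond. C11-N2, C11-N9, C10-N4 and C10-N5 each drop to a single bond, while N2-N5 and N4-N9 each rise to a double bond.

What is the product's skeleton? It is a bicycle with C11 and C10 as bridgeheads, linked by three two-atom bridges: N2-N5, N4-N9 and C1-C3.

Every barrier is taken from the separated molecules; the geometries are those optimised in the gas phase, and a solvent model enters by single-point energies on them; one level serves throughout, B3LYP-D3(BJ)/def2-SVP, and the energies are electronic. This step has a barrier of 12.9 kcal/mol in a conductor-like polarizable continuum model of acetonitrile and one of 15.2 kcal/mol in the SMD (solvation model based on density) continuum model of acetonitrile, and the shift is +2.3 kcal/mol. Among the steps counted for the class, 182 in all, this change of model moves the barrier by +1.8 kcal/mol in the median; +1.3 kcal/mol to +2.3 kcal/mol covers eight of ten steps; this step belongs to those counted and lies at the upper edge of that span. When a further step of the class is taken up, to get the barrier in the SMD model of acetonitrile, add 1.8 kcal/mol to the one in the conductor-like model of acetonitrile, the margin being 0.5 kcal/mol, the span's greatest distance from the median; what the margin covers is the shift's spread among the counted steps, not a model's error. For the step at hand, 12.9 kcal/mol plus 1.8 kcal/mol gives 14.7 kcal/mol; in the SMD model of acetonitrile the calculation finds 15.2 kcal/mol, a distance of 0.5 kcal/mol, inside the margin; with nothing added the gap would be 2.3 kcal/mol.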